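How high is the barrier when an iridium hydride complex reduces an isoflavanone? The drawing sets out the case, with the isoflavanone first, the iridium hydride complex behind it, and the alcohol and the iridium amide on the far side: `COc1ccccc1[C@H]1COc2ccccc2[C:6]1=[O:4].[IrH+:1]<-1<-2<-3<-45(<-[cH]6[cH]4[cH]1[cH]3[cH-]26)<-[NH2:5]CC[N:2]5S(C)(=O)=O>>COc1ccccc1[C@H]1COc2ccccc2[C@H:6]1[OH:4].[Ir+:1]<-1<-2<-3<-45([NH:5]CC[N:2]5S(C)(=O)=O)<-[cH]5[cH]1[cH-]4[cH]3[cH]25`

The step is a transfer of two hydrogens, one from iridium and one from nitrogen, to a carbonyl group. Arrows mark atoms through which ligands lend electrons to the metal, and arrows from neighbouring carbons stand for one side-on hold. Both energies and geometries rest on OrbMol v2 (a neural network potential). In the starting complex Ir1 bears cyclopentadienyl and a mesylated ethylenediamine. H1 sits on Ir1 as the hydride, H5 sits on N5, the amine nitrogen, and N2 carries the sulfonyl group. On the other partner, C6 is the carbonyl carbon and O4 its oxygen. C6 belongs to the oxygen-containing ring fused to a benzene ring, and the carbon beside it bears the methoxyphenyl group. The far side of the drawing gives C6 a fixed configuration, as a carbinol carbon. By the drawing, C6-H1 and O4-H5 form, and Ir1-H1 and N5-H5 break. The whole is neutral, as the charges drawn on the metal and on its ring cancel. The two drawn molecules form one complex at the start and at the end.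

The drawing leaves the shape of the encounter open. How do the partners lie against each other? The aromatic ring on C6 faces the ring ligand of Ir1, and the opposite arrangement was not computed. And does the hydride travel ahead of the proton, or do both hydrogens shift as one event? The lengths now speak in turn. Ir1-H1 is 1.59 Å at the start and 1.88 Å at the saddle, and N5-H5 passes from 1.02 Å at the start to 1.21 Å at the saddle point. C6-H1 is 1.23 Å in the transition structure and 1.10 Å at the end. The hydride still bridges metal and carbon at the transition state, nearer to carbon, while the proton is on the move. The angle Ir1-H1-C6 measures 154° at the saddle point, and at the saddle point the angle N5-H5-O4 comes to 167°. The saddle-point length of O4-H5 is left out, as the method fixes it less well. At the end O4-H5 reads 0.97 Å. The carbonyl unit answers along the way: O4-C6 is 1.22 Å at the start, 1.32 Å in the transition structure and 1.41 Å at the end. The ligand nitrogens follow in turn: Ir1-N5 goes from 2.14 Å through 2.08 Å in the transition structure to 1.95 Å, and at the start Ir1-N2 is 2.09 Å, at the saddle point 2.05 Å, at the end 2.01 Å.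

The energies then settle the opening question. OrbMol v2 was fitted to ωB97M-V/def2-TZVPD, and a small network trained at this level on similar steps corrected its electronic energies. The electronic energies include no zero-point energy, and a hydrogen moves in this step. Energies are gas-phase electronic energy, measured from the starting minimum. Counted that way, this step has a barrier that comes to 27.4 kcal/mol. One conformer and arrangement of the partners was followed, and a lower one is not ruled out. The second minimum sits 15.4 kcal/mol above the first. The earlier and later steps of the cycle were not computed.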